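On seeing `C1(=C(C(=O)C)[C@@H](N(C1=O)[c:1]1[cH:6][cH:8]c(Br)cc1)C1CCCCC1)O.F[C:3](F)F>>C1CCC([C@@H]2N(C(=O)C(=C2C(=O)C)O)[C:1]2C=CC(=[CH:8][C@H:6]2[C:3](F)(F)F)Br)CC1`, the forecaster thought of a strongly electrophilic radical meeting a ring. In kind, the step is an attack of a small carbon radical at a carbon of a six-membered aromatic ring.

In the substrate, C1 is the ring carbon bonded to the lactam nitrogen, C6 stands next to C1, and C8 stands next to C6. The bromine sits on the ring carbon next to C8. In the product, C6 carries the trifluoromethyl group and its hydrogen. The C6-C3 bond forms, and C1-C6 and C6-C8 drop to single bonds.

The forecaster reasoned that this radical should react with arenes very quickly. It expected a strong new bond, a clearly exothermic step and an early transition state. The nitrogen on C1 was expected to help. The forecaster reasoned that the unpaired electron of the adduct should sit largely on C1, where the nitrogen could stabilize it. The forecaster assumed that sharing with the lactam carbonyl would make the nitrogen a weaker donor than an amine. A twist of the ring away from the lactam plane should limit donation further. The forecaster expected only a slight pull from the bromine and some help from it in the adduct, but was probably mistaken about that help, since the bromine sits meta to C6, on a carbon that carries little of the unpaired electron. The forecaster reasoned that attraction between the large substrate and the radical should lower the transition state. The forecaster inferred a figure for the barrier from these points. The forecaster reasoned that an early transition state should leave the forming C6-C3 bond long, and it inferred a figure for that distance too.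

Now for the computed picture. A neural network potential named OrbMol v2 yielded the energies and geometries. For everything that comes next, the scale is gas-phase electronic energy, from the separate molecules.

For the addition at C6, the calculation finds a barrier of 3.4 kcal/mol. The blind forecast of 3.5 kcal/mol for the barrier turned out 0.1 kcal/mol too high. The step as a whole has a reaction energy of -20.3 kcal/mol between the separate, relaxed molecules of both sides. The path was followed from one starting conformer.

Next come the geometries, beginning with the ring. The computed structures have C1-C6 at 1.39 Å at the path's reactant end, C1-C6 measuring 1.42 Å at the saddle and C1-C6 measuring 1.51 Å at the product end. For the neighbouring ring bond they have a C6-C8 separation of 1.39 Å at the path's reactant end, C6-C8 measuring 1.41 Å in the transition structure and C6-C8 measuring 1.50 Å in the path's last minimum. For the new bond, the optimised structures have C6-C3 at 1.55 Å at the end of the path and C6-C3 measuring 2.21 Å at the transition state. The forecast of 2.32 Å for C6-C3 ended up 0.11 Å too long. The potential mimics ωB97M-V with def2-TZVPD. A shift fitted to DFT on related steps raised the energy of the separated reactants by four tenths of a kcal/mol.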